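`COC(OC)[C:7](=[C:6]=[O:1])[C:5](C)=[O:2].[CH2:3]=[O:10]>>COC(OC)[C:7]1=[C:5](C)[O:2][CH2:3][O:10][C:6]1=[O:1]`

`COC(OC)[C:7](=[C:6]=[O:1])[C:5](C)=[O:2].C[CH:3]=[O:10]>>COC(OC)[C:7]1=[C:5](C)[O:2][C@H:3](C)[O:10][C:6]1=[O:1]`

Taken from left to right as drawn, the one reaction is a [4+2] cycloaddition of an alpha-oxoketene with a carbonyl compound to a 1,3-dioxin-4-one and so is the other.

Single change: a hydrogen on C3 in the hydrogen member is a methyl group in the methyl member. Left-hand side of both: the same alpha-oxoketene, with C7 doubly bonded to C6, C6 doubly bonded to O1, and C7 joined to the acetyl carbon C5, which carries O2 as its carbonyl oxygen. Its partner is the carbonyl compound with the C3-O10 double bond: formaldehyde in the hydrogen member, acetaldehyde in the methyl member. Right-hand side of both: one molecule with a six-membered ring. The ring runs O2, C3, O10, C6, C7, C5 and back to O2. New bonds, the same in both: O2-C3 forms and C6-O10 forms. As for the drawn double bonds, C7-C6 drops to a single bond, O2-C5 drops to a single bond, and C3-O10 drops to a single bond. C5-C7 rises to a double bond. The methyl group sits directly on C3, an atom whose bonds change, on both sides: on the aldehyde carbon at left, on the ring carbon between O2 and O10 at right. That ring carbon has one hydrogen in the methyl member and two in the hydrogen member.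

The same structures, optimised at B3LYP-D3(BJ)/def2-SVP, are used for both kinds of energy, and the harmonic frequencies come from that level; a difference of 1.0 kcal/mol or less is too close to call; above that, the lower reaction energy is the more negative or less positive one; the level B3LYP-D3(BJ)/def2-SVP and the gas phase are common to the four reaction energies; one definition serves both members: right-hand side less left-hand side, taken between the separate, relaxed molecules of the two sides; free energy is meant at 298.15 K, with each molecule as an ideal gas at 1 atm; two molecules end as one in both reactions: translation and rotation are given up for vibration, a loss of entropy that the free energy counts and the electronic energy does not.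

In electronic energy the reaction energy of the hydrogen member is -36.7 kcal/mol and that of the methyl member -35.4 kcal/mol, so that the hydrogen member lies 1.3 kcal/mol lower.

The hydrogen member has a reaction energy of -17.7 kcal/mol in free energy, the methyl member one of -14.9 kcal/mol; the two differ by 2.8 kcal/mol, with the hydrogen member the lower.

Subtracting the hydrogen member's reaction energy from the methyl member's gives the energy of a formal exchange: the methyl member's reaction forwards, the hydrogen member's backwards.

From electronic energy to free energy, +19.0 kcal/mol is the shift of the hydrogen member's reaction energy and +20.5 kcal/mol that of the methyl member's; the difference was +1.3 kcal/mol and becomes +2.8 kcal/mol: a change of 1.5 kcal/mol.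

Within the class (824 counted pairs from 468 reactions), by size, reaction energies shift by 19.7 kcal/mol in the median and differences change by 0.4 kcal/mol; eight in ten differences change by no more than 0.8 kcal/mol; a lower member can be named in electronic energy in 551 pairs: in free energy the same member is lower in 498, the other in 3, and the call is too close in 50; this pair is part of that count.

In the case of one more pair from this class, take the difference in free energy to be its value in electronic energy: within 0.8 kcal/mol of that value eight times out of ten; of the 551 ranked pairs the ranking survives in 498; single reaction energies are shifted at least twice as much, 19.7 kcal/mol against 0.4 kcal/mol in the median; the 0.8 kcal/mol reflects how the differences scatter, not how accurate the harmonic treatment is.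

The rule, applied to this pair, misses by 1.5 kcal/mol, outside the 0.8 kcal/mol allowed; the ranking is the same both times: the hydrogen member lies lower in electronic energy and in free energy.

How often such an estimate holds was counted on some computed cases of the class; for further cases it may hold less often.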